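Begin with what the drawing allows. In `OC[C:1]#[C:5][C@H:2]1C[NH:8]1` the carbon C2 belongs to a ring of three atoms, in which it is bonded to the nitrogen N8 and to a methylene group. C2 also carries the hydrogen H2 and the alkyne carbon C5. C5 is triply bonded to C1, and C1 bears a hydroxymethyl group. In `OC[C-:1]=[CH:5][C+:2]1C[NH:8]1` the former H2 stands on C5. The bond C2-H2 breaks and the bond C5-H2 forms, so the hydrogen moves from one carbon to its direct neighbour. C1-C5 drops to a double bond. The product is drawn with a positive formal charge on C2 and a negative formal charge on C1, while the small ring with N8 stays closed.

At the saddle point the reacting atoms C2, H2 and C5 form a ring of three atoms. The geometries, the saddle point's and those of the minima on both sides, were optimised at B3LYP-D3(BJ)/def2-SVP in the gas phase; every other level enters as a single point on them.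

What has to be known now? How high is the climb for such a shift of hydrogen? How does the answer depend on the level that is asked? And where does the product with its two formal charges lie against the reactant?

A number means nothing until its convention is fixed: energies are given in electronic energy at B3LYP-D3(BJ)/def2-SVP in the gas phase, unless something else is named, and a barrier is counted from the minimum at the reactant end of the path.

For the climb, the calculation gives a 77.1 kcal/mol barrier in electronic energy above the minimum at the reactant end of the path at B3LYP-D3(BJ)/def2-SVP in the gas phase. Asked the same question, the next level gives a 77.5 kcal/mol barrier in electronic energy above the minimum at the reactant end of the path at B3LYP/def2-SVP//B3LYP-D3(BJ)/def2-SVP in the gas phase. Then the calculation gives an 84.5 kcal/mol barrier in electronic energy above the minimum at the reactant end of the path at M06-2X/def2-TZVP//B3LYP-D3(BJ)/def2-SVP in the gas phase. The fourth level yields an 83.0 kcal/mol barrier in electronic energy above the minimum at the reactant end of the path at ωB97M-V/def2-TZVP//B3LYP-D3(BJ)/def2-SVP in the gas phase.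

Now the far end of the path. For the product, the calculation gives a reaction energy of 45.3 kcal/mol in electronic energy between the minima at the two ends of the path at B3LYP-D3(BJ)/def2-SVP in the gas phase. The next level gives a reaction energy of 45.9 kcal/mol in electronic energy between the minima at the two ends of the path at B3LYP/def2-SVP//B3LYP-D3(BJ)/def2-SVP in the gas phase. Then comes a reaction energy of 51.3 kcal/mol in electronic energy between the minima at the two ends of the path at M06-2X/def2-TZVP//B3LYP-D3(BJ)/def2-SVP in the gas phase. The fourth answer from the calculation is a reaction energy of 47.5 kcal/mol in electronic energy between the minima at the two ends of the path at ωB97M-V/def2-TZVP//B3LYP-D3(BJ)/def2-SVP in the gas phase.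

What remains is how the barrier of this one saddle point moves from level to level, in the same order. According to the calculation, set against B3LYP-D3(BJ)/def2-SVP, B3LYP/def2-SVP//B3LYP-D3(BJ)/def2-SVP moves the barrier, counted from the minimum at the reactant end of the path, by 0.4 kcal/mol, which counts as about the same, both in electronic energy in the gas phase. Next, as the calculation has it, set against B3LYP-D3(BJ)/def2-SVP, M06-2X/def2-TZVP//B3LYP-D3(BJ)/def2-SVP raises the barrier, counted from the minimum at the reactant end of the path, by 7.5 kcal/mol, both in electronic energy in the gas phase. Finally, by the calculation, set against B3LYP-D3(BJ)/def2-SVP, ωB97M-V/def2-TZVP//B3LYP-D3(BJ)/def2-SVP raises the barrier, counted from the minimum at the reactant end of the path, by 5.9 kcal/mol, both in electronic energy in the gas phase.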